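Question: for the rearrangement `C1OC[CH:5]1[C:6]#[N:9]>>C1OC[CH:5]1[N+:9]#[C-:6]`, how high is the barrier, and how does that number move when the level of theory is changed while the geometries are kept?

Answer. Start with the structures as drawn. The reactant `[N:9]#[C:6][CH:5]1COC1` is a four-membered ring made of one oxygen atom and three carbon atoms. C5 is the ring carbon opposite the oxygen; it carries one hydrogen atom, two ring methylene neighbours and the cyano group. Within that group C6 is bonded to C5 and joined by a triple bond to N9, which is the terminal atom. In the product `[C-:6]#[N+:9][CH:5]1COC1` the four-membered ring is unchanged, and the same two-atom unit is attached the other way round: N9 now sits on C5 and bears a formal positive charge, while C6 is the terminal atom and bears a formal negative charge. The triple bond between C6 and N9 is drawn in both structures.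

Two bonds must therefore change. C6-C5 breaks, and N9-C5 forms. No other atom of the molecule takes part, and the oxygen atom lies two bonds away from C5. At the saddle point the reacting atoms C5, C6 and N9 form a ring of three atoms.

Two things are open. How high does the molecule have to climb to reach that saddle point? Where does the product end lie against the reactant end?

One convention comes before any number: energies are given in electronic energy at B3LYP-D3(BJ)/def2-SVP in the gas phase, unless something else is named, and a barrier is counted from the minimum at the reactant end of the path. The saddle point and the minima on both sides were optimised there, and every other level is a single point on those geometries. For the climb, the calculation gives a 64.1 kcal/mol barrier in electronic energy above the minimum at the reactant end of the path at B3LYP-D3(BJ)/def2-SVP in the gas phase. For the two ends, it gives a reaction energy of 19.3 kcal/mol in electronic energy between the minima at the two ends of the path at B3LYP-D3(BJ)/def2-SVP in the gas phase.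

Now the other levels, one functional after another. The same functional and basis set with the dispersion term left out come next, where the calculation gives a 64.5 kcal/mol barrier in electronic energy above the minimum at the reactant end of the path at B3LYP/def2-SVP//B3LYP-D3(BJ)/def2-SVP in the gas phase. On the part of that term, at B3LYP-D3(BJ)/def2-SVP, in electronic energy, the D3(BJ) dispersion term moves the barrier, counted from the minimum at the reactant end of the path, by 0.4 kcal/mol, which counts as about the same. The two ends are then separated by a reaction energy of 19.5 kcal/mol in electronic energy between the minima at the two ends of the path at B3LYP/def2-SVP//B3LYP-D3(BJ)/def2-SVP in the gas phase.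

What does a different functional with a triple-zeta basis set give? The calculation yields a 59.4 kcal/mol barrier in electronic energy above the minimum at the reactant end of the path at M06-2X/def2-TZVP//B3LYP-D3(BJ)/def2-SVP in the gas phase. Against the geometry's own level, going from B3LYP-D3(BJ)/def2-SVP to M06-2X/def2-TZVP//B3LYP-D3(BJ)/def2-SVP, in electronic energy in the gas phase, lowers the barrier, counted from the minimum at the reactant end of the path, by 4.7 kcal/mol. For the two ends it gives a reaction energy of 19.2 kcal/mol in electronic energy between the minima at the two ends of the path at M06-2X/def2-TZVP//B3LYP-D3(BJ)/def2-SVP in the gas phase.

The remaining functional uses that same triple-zeta basis set. Here the calculation gives a 58.6 kcal/mol barrier in electronic energy above the minimum at the reactant end of the path at ωB97M-V/def2-TZVP//B3LYP-D3(BJ)/def2-SVP in the gas phase, and for the two ends a reaction energy of 19.5 kcal/mol in electronic energy between the minima at the two ends of the path at ωB97M-V/def2-TZVP//B3LYP-D3(BJ)/def2-SVP in the gas phase. As for the shift, going from B3LYP-D3(BJ)/def2-SVP to ωB97M-V/def2-TZVP//B3LYP-D3(BJ)/def2-SVP, in electronic energy in the gas phase, lowers the barrier, counted from the minimum at the reactant end of the path, by 5.5 kcal/mol.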